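The two molecules are `C/[N+:5]([CH2-:2])=[CH:4]/C#N` and `N#C[C:8](C#N)=[CH2:1]`. In the first, N5 bears a methyl group and is flanked by two carbons: C2, a methylene end that carries the formal negative charge and only hydrogens, and C4, which carries one hydrogen and one cyano group. In the second, the double bond joins C1, a plain methylene carbon, to C8, which holds both cyano groups. Each partner thus has one substituted and one unsubstituted reacting carbon.

Which bonds can be made? In the path called substituted carbon at unsubstituted carbon, C4-C1 forms and C2-C8 forms, and the product is `C[N:5]1[CH2:2][C:8](C#N)(C#N)[CH2:1][C@H:4]1C#N`. In the path called substituted carbon at substituted carbon, C4-C8 forms and C2-C1 forms, and the product is `CN1CCC(C#N)(C#N)[C@H]1C#N`. Both products are five-membered rings with one nitrogen; they differ in where the doubly cyano-substituted carbon sits relative to the singly substituted one.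

What would one expect from the structures alone? The forecaster reasoned that the cyano group on C4 would draw density away from that carbon, so that C2 should be the more nucleophilic end of the first molecule. It reasoned that C1 should be the electrophilic end of the alkene, since bonding there would leave negative charge on C8 next to two cyano groups. The forecaster argued that the contact of C2 with C1 should therefore be the electronically matched one, and that the remaining bond between the two substituted carbons would still be long at the transition state. The forecaster judged that the other pairing would mismatch both ends. The forecaster expected that the substituted carbon at substituted carbon path would have the lower barrier, with a moderate gap.

For the energies, barriers are counted from the separated molecules; unless something else is named they are given in electronic energy, in the gas phase, at ωB97M-V/def2-TZVP//B3LYP-D3(BJ)/def2-SVP. On the ordering of the two barriers, the blind forecast that the substituted carbon at substituted carbon path would have the lower barrier does not hold: the barrier in electronic energy above the separated molecules at ωB97M-V/def2-TZVP//B3LYP-D3(BJ)/def2-SVP in the gas phase on the substituted carbon at substituted carbon path, -5.7 kcal/mol, is higher than that on the substituted carbon at unsubstituted carbon path, -8.7 kcal/mol. As to the size of the difference: the blind forecast of 2.5 kcal/mol for the gap by which the substituted carbon at substituted carbon path would lie below the other, both barriers taken in electronic energy above the separated molecules at ωB97M-V/def2-TZVP//B3LYP-D3(BJ)/def2-SVP in the gas phase, came out 5.5 kcal/mol too large.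

How do the barriers stand side by side? In the calculation, the barrier in electronic energy above the separated molecules at ωB97M-V/def2-TZVP//B3LYP-D3(BJ)/def2-SVP in the gas phase of the substituted carbon at substituted carbon path lies 3.0 kcal/mol above that of the substituted carbon at unsubstituted carbon path. Accordingly, the substituted carbon at unsubstituted carbon path is favoured over the substituted carbon at substituted carbon path, of the paths computed.

What do the two saddle points look like? The optimised geometry has 2.31 Å for C4-C1 and 2.72 Å for C2-C8 at the transition state of the substituted carbon at unsubstituted carbon path. For the rival, the calculation finds 2.91 Å for C4-C8 and 2.43 Å for C2-C1 at the transition state of the substituted carbon at substituted carbon path. Regarding the position along the path, the transition state is early in both paths.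

How do the products compare in energy? Computed for both sides, the reaction energy in electronic energy between the separate, relaxed molecules of the two sides at ωB97M-V/def2-TZVP//B3LYP-D3(BJ)/def2-SVP in the gas phase on the substituted carbon at unsubstituted carbon path, -59.3 kcal/mol, is lower than that on the substituted carbon at substituted carbon path, -55.6 kcal/mol.

Where do the charges on the reacting carbons of the first molecule differ between the paths? A word on definitions comes here: charges are IAO charges and bond orders are Wiberg bond orders in the IAO basis, at B3LYP-D3(BJ)/def2-SVP. For the cyano-bearing carbon, the charge on C4 at the transition state of the substituted carbon at unsubstituted carbon path, -0.19 e, and that at the transition state of the substituted carbon at substituted carbon path, -0.18 e, are about the same. For the methylene end, the charge on C2 at the transition state of the substituted carbon at substituted carbon path, -0.25 e, is more negative than that at the transition state of the substituted carbon at unsubstituted carbon path, -0.18 e.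

Does the charge on C2 at the transition state go along with the barrier here?

In this pair the lower barrier in electronic energy above the separated molecules at ωB97M-V/def2-TZVP//B3LYP-D3(BJ)/def2-SVP in the gas phase goes with the less negative charge on C2 at the transition state.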